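Bonds to make and break in `C[NH:8]O.O=[C:7](O)[CH3:9]>>C[N:8](O)[C:7](=O)O.[CH4:9]`: H8-C9 and N8-C7 form, N8-H8 and C9-C7 break. The steps classed with this one are steps that start from two molecules, taken from a public data set and computed anew; they share one pattern of bonds with it: a carbon-hydrogen bond forms, a carbon-nitrogen bond forms, a carbon-carbon bond breaks and a hydrogen-nitrogen bond breaks. For the class it counts which bonds change and which of them share an atom, nothing else in the molecules; no member has more than 10 non-hydrogen atoms. Both molecules are neutral as drawn, and neither contains a ring. Methylhydroxylamine has a single nitrogen, N8, with three single bonds: one to its methyl carbon, one to the hydroxyl oxygen and one to H8, the only hydrogen on that nitrogen. Acetic acid has C7 as its acid carbon, bearing a doubly bonded oxygen, a hydroxyl oxygen and the methyl carbon C9. C9 bears three hydrogens in addition to its bond to C7. Each of the four reacting atoms belongs to exactly two of the changing bonds, so the four changes close on themselves: N8 trades H8 for C7, and C9 trades C7 for H8. At the saddle point, N8, H8, C9 and C7 form a ring of four atoms. New in the products are two bonds. With N8-C7, the nitrogen bears methyl, hydroxyl and the acid carbon, and the acid carbon bears nitrogen where it had methyl, giving a carbamic acid. With H8-C9, the old methyl group is methane. In this class two molecules meet at the saddle point; level, geometries and harmonic frequencies: B3LYP-D3(BJ)/def2-SVP; ideal gases, 298.15 K, 1 atm each; barriers count from the separated molecules. From electronic to Gibbs free energy a barrier adds three changes: zero-point energy, thermal enthalpy, and entropy times minus the temperature. The electronic barrier of this step, 64.4 kcal/mol, becomes 74.1 kcal/mol in free energy: the correction amounts to +9.7 kcal/mol. Taken alone the entropy term amounts to +12.9 kcal/mol; joining two freely moving molecules into one unit at the saddle point trades translation and rotation for vibration. In the 88 steps counted for this class the median correction is +9.7 kcal/mol, four in five from +8.3 kcal/mol to +11.2 kcal/mol; this step's correction lies inside that range. For a further step of the class: its electronic barrier plus 9.7 kcal/mol, margin 1.5 kcal/mol: enough in at least four of five counted steps. 64.4 kcal/mol plus 9.7 kcal/mol makes 74.1 kcal/mol; computed: 74.1 kcal/mol; the gap, 0.0 kcal/mol, lies inside the margin. On the same geometries the more reliable ωB97M-V/def2-TZVP gives this step an electronic barrier of 71.7 kcal/mol.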